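I look at three bonds in `CC(C)(C)[S@@:6](=[O:9])[S:5][CH2:7]c1c(F)c(F)c(F)c(F)c1F>>CC(C)(C)[S:6][OH:9].Fc1c(F)c(F)c([CH:7]=[S:5])c(F)c1F`: H7-O9 forms, H7-C7 breaks and S5-S6 breaks. C7-S5 rises to a double bond, and S6-O9 drops to a single bond. Now I check what carries what. C7 is a methylene carbon on the pentafluorophenyl ring, and H7 is one of its two hydrogens. S5 links C7 to S6. S6 carries the tert-butyl group and O9. So H7 leaves C7 and ends on O9, and the one molecule parts into two: `CC(C)(C)SO` and `Fc1c(F)c(F)c(C=S)c(F)c1F`. I commit to that reading.

As drawn, from left to right, this step is a syn elimination of a thiosulfinate over five centres, giving a thiocarbonyl compound and a sulfenic acid. At the saddle point, the reacting atoms H7, O9, S6, S5 and C7 form a ring of five atoms.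

Now the open questions. How high is the barrier? What is the reaction energy? How far do these two numbers differ from one level to the next?

I need the ground under the numbers. The saddle point and the minima on both sides were optimised at B3LYP-D3(BJ)/def2-SVP, and every other level I take up is a single point on those geometries. Here the level is B3LYP-D3(BJ)/def2-SVP in the gas phase, energies are told in electronic energy and a barrier is measured from the reactant at its lowest located minimum, save where something else is named.

I begin at the geometry's own level. The calculation gives a 14.9 kcal/mol barrier at B3LYP-D3(BJ)/def2-SVP in the gas phase, in electronic energy, above the reactant at its lowest located minimum. Beside it stands an 18.8 kcal/mol reaction energy at B3LYP-D3(BJ)/def2-SVP in the gas phase, in electronic energy, between the separate, relaxed molecules of the two sides.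

Now I hold the functional and change the basis set. On the same geometries I now get a 19.1 kcal/mol barrier at B3LYP-D3(BJ)/6-31G(d)//B3LYP-D3(BJ)/def2-SVP in the gas phase, in electronic energy, above the reactant at its lowest located minimum. For the two sides I get a 20.4 kcal/mol reaction energy at B3LYP-D3(BJ)/6-31G(d)//B3LYP-D3(BJ)/def2-SVP in the gas phase, in electronic energy, between the separate, relaxed molecules of the two sides. Going from B3LYP-D3(BJ)/def2-SVP to B3LYP-D3(BJ)/6-31G(d)//B3LYP-D3(BJ)/def2-SVP, in electronic energy in the gas phase, raises the barrier, counted from the reactant at its lowest located minimum, by 4.2 kcal/mol.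

Next I change the functional and go back to the basis set of the geometry's level. What does the barrier come to here? The answer is a 14.9 kcal/mol barrier at PBE0-D3(BJ)/def2-SVP//B3LYP-D3(BJ)/def2-SVP in the gas phase, in electronic energy, above the reactant at its lowest located minimum. The two sides are separated by a 21.7 kcal/mol reaction energy at PBE0-D3(BJ)/def2-SVP//B3LYP-D3(BJ)/def2-SVP in the gas phase, in electronic energy, between the separate, relaxed molecules of the two sides. Going from B3LYP-D3(BJ)/def2-SVP to PBE0-D3(BJ)/def2-SVP//B3LYP-D3(BJ)/def2-SVP, in electronic energy in the gas phase, moves the barrier, counted from the reactant at its lowest located minimum, by 0.0 kcal/mol: the two values count as about the same.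

I keep that functional and change the basis set again. On those geometries I now reach a 21.4 kcal/mol barrier at PBE0-D3(BJ)/def2-TZVP//B3LYP-D3(BJ)/def2-SVP in the gas phase, in electronic energy, above the reactant at its lowest located minimum. With it goes a 27.9 kcal/mol reaction energy at PBE0-D3(BJ)/def2-TZVP//B3LYP-D3(BJ)/def2-SVP in the gas phase, in electronic energy, between the separate, relaxed molecules of the two sides. Going from B3LYP-D3(BJ)/def2-SVP to PBE0-D3(BJ)/def2-TZVP//B3LYP-D3(BJ)/def2-SVP, in electronic energy in the gas phase, raises the barrier, counted from the reactant at its lowest located minimum, by 6.5 kcal/mol.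

One level remains. I take it on the same geometries and ask the same two questions. Its answer to the first is a 24.5 kcal/mol barrier at ωB97X-D/def2-TZVP//B3LYP-D3(BJ)/def2-SVP in the gas phase, in electronic energy, above the reactant at its lowest located minimum. Its answer to the second is a 23.0 kcal/mol reaction energy at ωB97X-D/def2-TZVP//B3LYP-D3(BJ)/def2-SVP in the gas phase, in electronic energy, between the separate, relaxed molecules of the two sides. Going from B3LYP-D3(BJ)/def2-SVP to ωB97X-D/def2-TZVP//B3LYP-D3(BJ)/def2-SVP, in electronic energy in the gas phase, raises the barrier, counted from the reactant at its lowest located minimum, by 9.6 kcal/mol.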